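`CCC[C:8]#[N+:2][S-:7].C[C:5](CC#N)=[CH2:6]>>CCC[C:8]1=[N:2][S:7][CH2:6][C@@:5]1(C)CC#N`

`COC(=O)C[C:8]#[N+:2][S-:7].C[C:5](CC#N)=[CH2:6]>>COC(=O)C[C:8]1=[N:2][S:7][CH2:6][C@:5]1(C)CC#N`

As drawn, from left to right, either reaction is a 1,3-dipolar cycloaddition of a nitrile sulfide to an alkene.

The single change between the two structures is the group on C8: a propyl chain in the propyl member, and in the (methoxycarbonyl)methyl member a methylene carbon bearing the ester group. C8 is the carbon of the nitrile sulfide and a reacting atom. The varied group therefore stands directly on an atom that gains a bond. In each nitrile sulfide, C8 is triply bonded to N2, which carries the formal positive charge, and N2 is bonded to S7, which carries the formal negative charge. The partner is the same alkene in both members: C5 bears a methyl group and a cyanomethyl group and is double-bonded to the methylene carbon C6. In both reactions two bonds form, C8-C5 and S7-C6, and no bond breaks outright as drawn. C5-C6 drops to a single bond, and C8-N2 drops to a double bond. Each product holds a five-membered ring of one sulfur, one nitrogen and three carbons. In that ring C8 keeps the varied group, and C5 is a quaternary carbon joined to C8 and C6.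

The kind of energy and the medium stay the same throughout: electronic energy, in the gas phase; a barrier means, for both members, the height above the separated molecules; which barrier is the lower is said only for gaps over 1.0 kcal/mol; the energies at both levels rest on the geometries optimised at B3LYP-D3(BJ)/def2-SVP.

The propyl member's barrier stands at 6.9 kcal/mol and the (methoxycarbonyl)methyl member's at 3.4 kcal/mol at B3LYP-D3(BJ)/def2-SVP; the gap is 3.5 kcal/mol, and the lower barrier is the (methoxycarbonyl)methyl member's.

At B3LYP-D3(BJ)/def2-TZVP, the propyl member has a barrier of 10.2 kcal/mol and the (methoxycarbonyl)methyl member one of 7.4 kcal/mol: the two lie 2.8 kcal/mol apart, and the (methoxycarbonyl)methyl member has the lower barrier.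

The barriers move by +3.3 kcal/mol for the propyl member and by +4.0 kcal/mol for the (methoxycarbonyl)methyl member between B3LYP-D3(BJ)/def2-SVP and B3LYP-D3(BJ)/def2-TZVP; with its sign, as the (methoxycarbonyl)methyl member's barrier less the propyl member's, the gap reads -3.5 kcal/mol and then -2.8 kcal/mol: a move of 0.7 kcal/mol.

Taking the counted pairs of the class together, 522 pairs of 364 reactions, a gap moves by 0.4 kcal/mol in the median where a barrier moves by 2.7 kcal/mol (sizes alone), and by 0.8 kcal/mol or less in eight pairs of ten; the order that is called at B3LYP-D3(BJ)/def2-SVP, in 284 pairs, stands at B3LYP-D3(BJ)/def2-TZVP in 254, is turned round in none and is too close to call in 30; the count takes in this pair too.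

If a further pair of this class is in question, carry the gap over from B3LYP-D3(BJ)/def2-SVP to B3LYP-D3(BJ)/def2-TZVP unchanged and allow 0.8 kcal/mol, which covers eight cases of ten; a single barrier is another matter: its median move, 2.7 kcal/mol, is at least twice the gap's, 0.4 kcal/mol; the 0.8 kcal/mol comes from the spread of the gaps' moves and says nothing of the error of either level.

This pair's gap moves by 0.7 kcal/mol, within the allowance of 0.8 kcal/mol; the (methoxycarbonyl)methyl member has the lower barrier at B3LYP-D3(BJ)/def2-SVP and at B3LYP-D3(BJ)/def2-TZVP alike: the order holds.

How often such an estimate holds was counted on some computed cases of the class; for further cases it may hold less often.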